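`Cl[C:7]([CH:3]=[CH2:8])=[CH2:6].O=C[CH:9]=[CH2:1]`

How far does one group on C7 of a diene reach into the ring-forming step with `C=CC=O`, and what does it do to the barrier?

The pair consists of the diene `C=CC(=C)Cl`, the chloro member, and the diene `C=CC(=C)S(C)(=O)=O`, the methylsulfonyl member. The partner stays the same, and the labelled step of the chloro member runs `Cl[C:7]([CH:3]=[CH2:8])=[CH2:6].O=C[CH:9]=[CH2:1]>>O=C[C@H:9]1[CH2:8][CH:3]=[C:7](Cl)[CH2:6][CH2:1]1`. Two bonds form, C6-C1 and C8-C9, and a ring of six atoms closes. C3-C7 rises to a double bond, while C8-C3, C7-C6 and C9-C1 each drop to a single bond. The varied group sits on C7. C7 gains no new neighbour, yet its bonds to C3 and C6 both change order, and C6, right beside it, is one end of the diene. The other end, C8, is reached from C7 only through C3. What does the swap do to the barrier? Does the forming bond beside the group respond, or the one beyond C3, or both?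

For the energies, unless something else is named, an energy here is an electronic energy at ωB97M-V/def2-TZVP on geometries from B3LYP-D3(BJ)/def2-SVP in the gas phase, and a barrier is counted from the separated molecules. The members are compared by their exo transition states, and the endo ones are left out. In the calculation, going from the methylsulfonyl member to the chloro member raises the barrier in electronic energy above the separated molecules at ωB97M-V/def2-TZVP//B3LYP-D3(BJ)/def2-SVP in the gas phase by 2.9 kcal/mol, from 14.2 kcal/mol to 17.1 kcal/mol.

Now the two transition states. To follow the bonds there, note that the bond orders are of Wiberg's kind, in the IAO basis, at B3LYP-D3(BJ)/def2-SVP. Begin with C6-C1, the forming bond beside the group, and with the share of change that the two forming bonds have made. The two members are about the same in the C6-C1 distance and the mean share of their change in bond order that the two forming bonds have made, all at the transition state. Inside each member, the two forming bonds can then be set against each other: C6-C1 is further along than C8-C9 at the transition state of the chloro member, and at the transition state of the methylsulfonyl member, C8-C9 is less advanced than C6-C1. The optimised structures show C8-C9 at 2.62 Å and C6-C1 at 2.04 Å at the transition state of the chloro member and C8-C9 at 2.56 Å and C6-C1 at 2.07 Å at the transition state of the methylsulfonyl member.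

What of C8-C9, at the other end of the diene? C8-C9 at the transition state of the chloro member, 2.62 Å, is longer than that bond at the transition state of the methylsulfonyl member, 2.56 Å. How evenly do the two new bonds grow at the saddle point? The synchronicity at the transition state of the chloro member, 0.64, is smaller than that at the transition state of the methylsulfonyl member, 0.70. Where on the path do these structures lie? The transition state is early in both members. And where does the step end, once the ring has closed and C3-C7 is a double bond? The reaction energy in electronic energy between the separate, relaxed molecules of the two sides at ωB97M-V/def2-TZVP//B3LYP-D3(BJ)/def2-SVP in the gas phase for the methylsulfonyl member, -49.6 kcal/mol, is lower than that for the chloro member, -46.8 kcal/mol.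

A second pair of computed barriers completes the answer: the barrier in electronic energy above the separated molecules at B3LYP-D3(BJ)/def2-SVP in the gas phase for the methylsulfonyl member, 7.1 kcal/mol, is lower than that for the chloro member, 9.8 kcal/mol.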